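`O=[N+]([O-])c1cc[c:3]([N+:1]#[C-:9])cc1`

Start with the drawing, and put your finger on C3 in this reaction: `O=[N+]([O-])c1cc[c:3]([N+:1]#[C-:9])cc1>>O=[N+]([O-])c1cc[c:3]([C:9]#[N:1])cc1`. What sits on that carbon? C3 belongs to a six-membered benzene ring, and on the left of the arrow it carries the isocyano group. Straight across the ring from C3 stands the carbon that bears the nitro group, and the four remaining ring carbons each carry a hydrogen.

Now look at the isocyano group itself. Which of its atoms is tied to the ring? That is N1, the nitrogen. You can see how the group is drawn from its formal charges: plus on N1, minus on the terminal carbon C9, with a triple bond between the two. C9 has no other neighbour.

Then look across the arrow. The same ring now stands on C9, N1 is the terminal atom, and neither of the two bears a formal charge. The triple bond between them is drawn on both sides.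

So what has to change? Count the bonds at the ring carbon: C3-C9 forms and C3-N1 breaks, in the same step. Everything else keeps its neighbours as drawn, the nitro group included. Both sides hold the same atoms, so reactant and product are isomers. They differ in one point: which end of the two-atom group stands on C3.

How high is the saddle point between these two structures? Energies are electronic, at B3LYP-D3(BJ)/def2-SVP; the barrier is counted from the minimum at the reactant end of the path; each number in a solvent rests on single points at the gas-phase geometries and is set against the gas phase; 0.5 kcal/mol or less counts as about the same. The calculation finds a barrier of 42.6 kcal/mol in the gas phase. In the conductor-like model acetonitrile raises the barrier by 0.8 kcal/mol and toluene raises it by 0.4 kcal/mol: the second counts as about the same as in the gas phase. In SMD acetonitrile lowers the barrier by 0.1 kcal/mol and toluene lowers it by 0.1 kcal/mol: both count as about the same as in the gas phase. For acetonitrile SMD leaves the barrier 0.9 kcal/mol below the conductor-like model's, the larger of the two gaps between the models. Charges are IAO charges. The labelled atoms are C3, the ring carbon opposite the nitro group, N1, the nitrogen of the isocyano group, and C9, its terminal carbon; at them C3-C9 forms and C3-N1 breaks. The labelled atoms bear about as much charge, whatever its sign, at the transition state as at the reactant end of the path. Take 100 steps computed alike whose labelled atoms bear about as much charge, signs aside, at the transition state: acetonitrile in the conductor-like model lowers the barrier in 51 of them, leaves it about the same in 33 and raises it in 16; this step is among the 16 with the higher barrier; in SMD acetonitrile leaves this step's barrier about the same.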